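What exactly is "the barrier" of this step, when one saddle point can be quoted as several numbers?

Look at the drawing first: `O=[c:7]1[o:3][c:4](-c2ccc(-c3ccoc3)cc2)[n:5][s:8]1>>O=[C:7]=[O:3].c1cc(-c2ccc([C:4]#[N+:5][S-:8])cc2)co1`. In the five-membered ring, C7 carries the carbonyl oxygen and is joined to O3 and S8. C4 bears a phenyl ring, and that ring carries a furan ring at its para position. O3 links C4 to C7, N5 links C4 to S8. Across the arrow, C4-O3 breaks and S8-C7 breaks. C7 leaves with both its oxygens, and C4, N5 and S8 stay with the aryl group. As drawn, from left to right, this step is a loss of carbon dioxide from a 1,3,4-oxathiazol-2-one to a nitrile sulfide.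

From these structures the forecaster reasoned that the cost would be paid entirely by bond cleavage. It expected part of that cost to be repaid by the carbon-oxygen double bonds of carbon dioxide and by the triple bond between C4 and N5. The forecaster judged that the remote furan ring would have a small effect. The forecaster concluded that the loss of carbon dioxide would demand heating. The forecaster thought the nitrile sulfide would be a high-energy product, and it expected the fragmentation to be uphill in electronic energy.

One convention comes first: barriers are counted from the reactant at its lowest located minimum; unless something else is named they are given in electronic energy, in the gas phase, at ωB97M-V/def2-TZVP//B3LYP-D3(BJ)/def2-SVP. On that footing the calculation gives a barrier in electronic energy above the reactant at its lowest located minimum at ωB97M-V/def2-TZVP//B3LYP-D3(BJ)/def2-SVP in the gas phase that comes to 41.2 kcal/mol. The blind forecast of 34.0 kcal/mol for the barrier in electronic energy above the reactant at its lowest located minimum at ωB97M-V/def2-TZVP//B3LYP-D3(BJ)/def2-SVP in the gas phase lies 7.2 kcal/mol under the calculated value.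

Now walk through the kinds of energy. Zero-point energy is the vibrational energy that a molecule retains even at absolute zero. With that term in place, the step has a barrier in electronic energy with zero-point energy above the reactant at its lowest located minimum at ωB97M-V/def2-TZVP//B3LYP-D3(BJ)/def2-SVP in the gas phase that comes to 39.2 kcal/mol. Enthalpy follows, with a barrier in enthalpy above the reactant at its lowest located minimum at ωB97M-V/def2-TZVP//B3LYP-D3(BJ)/def2-SVP in the gas phase that comes to 39.7 kcal/mol. Free energy comes next, as a barrier in free energy (harmonic, 1 atm) above the reactant at its lowest located minimum at ωB97M-V/def2-TZVP//B3LYP-D3(BJ)/def2-SVP in the gas phase that comes to 37.6 kcal/mol. Changing the treatment of the low modes brings a barrier in free energy (low modes after Grimme, 1 atm) above the reactant at its lowest located minimum at ωB97M-V/def2-TZVP//B3LYP-D3(BJ)/def2-SVP in the gas phase that comes to 38.2 kcal/mol. Switching the standard state gives a barrier in free energy (harmonic, 1 M) above the reactant at its lowest located minimum at ωB97M-V/def2-TZVP//B3LYP-D3(BJ)/def2-SVP in the gas phase that comes to 37.6 kcal/mol. The same switch with the other treatment of the low modes gives a barrier in free energy (low modes after Grimme, 1 M) above the reactant at its lowest located minimum at ωB97M-V/def2-TZVP//B3LYP-D3(BJ)/def2-SVP in the gas phase that comes to 38.2 kcal/mol.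

Now hold the geometries and vary the method. Keeping the structures of the saddle point and of the minima on both sides as B3LYP-D3(BJ)/def2-SVP gave them, the barrier in electronic energy above the reactant at its lowest located minimum in the gas phase is 33.6 kcal/mol at B3LYP-D3(BJ)/def2-SVP, 32.9 kcal/mol at B3LYP-D3(BJ)/def2-TZVP, 37.8 kcal/mol at ωB97X-D/6-311+G(d,p) and 41.2 kcal/mol at ωB97M-V/def2-TZVP. Two of these steps deserve a separate look. In electronic energy in the gas phase, the change from B3LYP-D3(BJ)/def2-SVP to B3LYP-D3(BJ)/def2-TZVP//B3LYP-D3(BJ)/def2-SVP moves the barrier, counted from the reactant at its lowest located minimum, by 0.6 kcal/mol, which counts as about the same. In electronic energy in the gas phase, the change from B3LYP-D3(BJ)/def2-SVP to ωB97X-D/6-311+G(d,p)//B3LYP-D3(BJ)/def2-SVP raises the barrier, counted from the reactant at its lowest located minimum, by 4.2 kcal/mol.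

Solvent comes last. Going from the gas phase to a conductor-like polarizable continuum model of toluene at B3LYP-D3(BJ)/def2-SVP, in electronic energy, moves the barrier, counted from the reactant at its lowest located minimum, by 0.7 kcal/mol, which counts as about the same. The second model of that medium answers in its turn: going from the gas phase to the SMD (solvation model based on density) continuum model of toluene at B3LYP-D3(BJ)/def2-SVP, in electronic energy, moves the barrier, counted from the reactant at its lowest located minimum, by 1.0 kcal/mol, which counts as about the same. Turning to the other solvent, going from the gas phase to a conductor-like polarizable continuum model of acetonitrile at B3LYP-D3(BJ)/def2-SVP, in electronic energy, lowers the barrier, counted from the reactant at its lowest located minimum, by 1.3 kcal/mol. Its second model completes the set: going from the gas phase to the SMD (solvation model based on density) continuum model of acetonitrile at B3LYP-D3(BJ)/def2-SVP, in electronic energy, lowers the barrier, counted from the reactant at its lowest located minimum, by 1.7 kcal/mol.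

And where does the step lead? The path closes with a reaction energy of 17.3 kcal/mol in electronic energy between the minima at the two ends of the path at ωB97M-V/def2-TZVP//B3LYP-D3(BJ)/def2-SVP in the gas phase. The path also has a reaction energy of 8.5 kcal/mol in electronic energy between the minima at the two ends of the path at B3LYP-D3(BJ)/def2-SVP in the gas phase. The step has a reaction energy of 21.8 kcal/mol in electronic energy between the separate, relaxed molecules of the two sides at ωB97M-V/def2-TZVP//B3LYP-D3(BJ)/def2-SVP in the gas phase. The blind forecast of 12.0 kcal/mol for the reaction energy in electronic energy between the separate, relaxed molecules of the two sides at ωB97M-V/def2-TZVP//B3LYP-D3(BJ)/def2-SVP in the gas phase lies 9.8 kcal/mol under the calculated value.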